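Note to self, start with the substituents. A phenyl group on one end of the nitrogen pair, a plain methylene on the other, a cyanomethyl group next door: that is what the drawing carries at its reacting atoms, `N#CC[C:8]1=[CH:7][C@@H:5](c2ccccc2)[N:2]=[N:9][CH2:3]1>>N#CC[C:8](/[CH:7]=[CH:5]\c1ccccc1)=[CH2:3].[N:2]#[N:9]`. The step drawn here, read from left to right, is a retro-Diels-Alder loss of dinitrogen from a 3,6-dihydropyridazine to a diene.

Now the same thing slowly, atom by atom. The reactant, `N#CC[C:8]1=[CH:7][C@@H:5](c2ccccc2)[N:2]=[N:9][CH2:3]1`, is a six-membered ring with two adjacent nitrogens and one carbon-carbon double bond. Walking round it: C5 bears the phenyl group and one hydrogen and is the drawn stereocentre; it is bonded to N2 and to C7. N2 is doubly bonded to N9. N9 is bonded to C3, which carries two hydrogens and no other group. C3 is bonded to C8, and C8 is doubly bonded to C7, which carries one hydrogen. The nitrogen pair is flanked by C5 and C3, and the two alkene carbons link those same two carbons on the other side.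

The cyanomethyl group stands on C8: a methylene joined to C8, then the cyano group. Neither C5 nor C3 bears it, and it stays on C8 through the step with its atoms untouched. C8 is the neighbour of C3 and C7 is the neighbour of C5. The phenyl group therefore sits directly on a carbon that loses its nitrogen, and the cyanomethyl group sits on the carbon next to the other one.

What has to happen, read from the two sides of the arrow: two bonds break, C5-N2 and C3-N9. That frees N2 and N9 as dinitrogen, `[N:2]#[N:9]`, and N9-N2 rises to a triple bond. In the carbon frame, C5-C7 rises to a double bond, C8-C3 rises to a double bond, and C7-C8 drops to a single bond. The ring opens into the open-chain diene `[CH2:3]=[C:8](/[CH:7]=[CH:5]\c1ccccc1)CC#N`: C3 is now a terminal methylene on C8, C8 still holds the cyanomethyl group, and C7 and C5 are the carbons of the other double bond, with the phenyl group on C5. The stereocentre at C5 is gone: in the diene C5 carries one hydrogen and the phenyl group.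

The question for these notes: how far have C5-N2 and C3-N9 come at the saddle point?

At B3LYP-D3(BJ)/def2-SVP in the gas phase: electronic energies, counted from the minimum at the reactant end of the path; a bond's progress is the share made of its change in Wiberg bond order between the path's two ends. 9.7 kcal/mol up to the saddle point, -33.0 kcal/mol from end to end of the path. The saddle point in numbers: C5-N2 1.97 Å (bond order 0.49) and C3-N9 1.73 Å (bond order 0.66). There the two breaking bonds have come 39% of their way on the mean; in its class, 337 steps computed alike, the median is 39% and eight of ten lie between 35% and 41%: this step lies inside that span. Up to a reaction energy of -31.5 kcal/mol, their median, these steps make up the more downhill half, with saddle points at a median of 38%; the other half at 39%: within a point of each other: in this class the two halves do not part; this step is of the more downhill half. Its class beside two others computed alike, in the order of their median reaction energies; each gives that median and the median of how far the bonds have come at the saddle points: 395 steps of the kind a 1,3-dipolar cycloaddition of a nitrile sulfide to an alkyne: -75.2 kcal/mol, 18%; this step's own class, 337 steps: -31.5 kcal/mol, 39%; 155 steps of the kind a 1,3-borotropic shift of an allylboron compound: +4.5 kcal/mol, 54%. In this step's class the bonds have come within 4 points of the class's median in eight of ten or more of the steps: so much to allow for on a next step of the class.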